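`COC(=O)[C:4](C#N)=[N+:3]=[N-:7].C[C:5]#[C:8]C=O`

Student: How high is the barrier when these two molecules close a ring, and what does the saddle point look like?

Tutor: Let me begin with what a forecaster thought on seeing nothing but the drawn structures. The forecaster pictured both new ring bonds being made within one step. The forecaster reasoned that the ester group and the cyano group on C4 should weaken the nucleophilic character of that carbon. It reasoned that the aldehyde on C8 should polarise the triple bond and make C5 its electrophilic end. The forecaster argued that both reactants would therefore be deactivated toward each other, and that the loss of free motion on joining two molecules should add to the free energy of the climb. On the geometry, the forecaster thought that the contact between C4 and C5 would be the primary one, so that this bond should be the tighter of the two at the saddle point and N7-C8 the longer. The forecaster judged that the transition state would be central.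

Now to the molecules themselves. To fix the names, partner A is `COC(=O)[C:4](C#N)=[N+:3]=[N-:7]`, which bears N3, C4 and N7, and partner B is `C[C:5]#[C:8]C=O`, which bears C5 and C8. The whole change, with labels, is `COC(=O)[C:4](C#N)=[N+:3]=[N-:7].C[C:5]#[C:8]C=O>>COC(=O)[C@:4]1(C#N)[N:3]=[N:7][C:8](C=O)=[C:5]1C`. Reading the drawing, C4-C5 forms and N7-C8 forms, and the product `COC(=O)[C@:4]1(C#N)[N:3]=[N:7][C:8](C=O)=[C:5]1C` holds a ring of five atoms in which C4 still carries its ester group and its cyano group. At the saddle point the reacting atoms likewise form a ring of five atoms, and the path has a single stage.

The geometry comes next. The optimised saddle point has C4-C5 at 2.19 Å at the transition state, against C4-C5 at 1.51 Å at the product end of the path. On this distance, the blind forecast of 2.25 Å for C4-C5 at the transition state is 0.06 Å longer than the calculated value and counts as a hit. The other new contact is found as N7-C8 at 2.19 Å, and it ends as N7-C8 at 1.42 Å at the product end of the path. The blind forecast of 2.50 Å for N7-C8 at the transition state is 0.31 Å longer than the calculated value.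

How far have the bonds come at that point? A word on the measures is needed here: the charges are IAO charges and the bond orders are of Wiberg's kind, in the IAO basis, at B3LYP-D3(BJ)/def2-SVP. By these measures the bond order of C4-C5 at the transition state, 0.33, and that of N7-C8, 0.31, are about the same. Around the ring, the bonds that were already there appear as C4-N3 with a bond order of 1.15 at the transition state, C5-C8 with a bond order of 2.35 and N3-N7 with a bond order of 2.32. The analysis also yields a synchronicity of 0.92 at the transition state. As a share of the way to the product, the two forming bonds have made 31% of their change in bond order on average at the transition state. Regarding the place of the saddle point along the path, the blind forecast that the transition state would be central does not hold: this is an early transition state.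

What does it cost to get there? The convention stands at the head of the energies: energies are given in free energy (harmonic, 1 M) at ωB97M-V/def2-TZVP//B3LYP-D3(BJ)/def2-SVP in the gas phase, unless something else is named, and a barrier is counted from the separated molecules. Splitting the electronic climb into its parts, the electronic distortion energy of partner A at B3LYP-D3(BJ)/def2-SVP in the gas phase, 24.3 kcal/mol, is larger than that of partner B, 12.1 kcal/mol. Set against these costs is an electronic interaction energy of -21.1 kcal/mol between the two distorted partners at the transition state at B3LYP-D3(BJ)/def2-SVP in the gas phase. The outcome of that split is a barrier of 15.4 kcal/mol in electronic energy above the separated molecules at B3LYP-D3(BJ)/def2-SVP in the gas phase. The surroundings have their say as well: going from the gas phase to the SMD (solvation model based on density) continuum model of toluene at B3LYP-D3(BJ)/def2-SVP, in electronic energy, raises the barrier, counted from the separated molecules, by 2.0 kcal/mol, and going from the gas phase to the SMD (solvation model based on density) continuum model of acetonitrile at B3LYP-D3(BJ)/def2-SVP, in electronic energy, raises the barrier, counted from the separated molecules, by 2.8 kcal/mol. For the whole change from the two reactants to the ring, the computation arrives at a reaction energy of -27.8 kcal/mol in free energy (harmonic, 1 M) between the separate, relaxed molecules of the two sides at ωB97M-V/def2-TZVP//B3LYP-D3(BJ)/def2-SVP in the gas phase. That leaves your question about the height, for which the calculation gives a barrier of 32.5 kcal/mol in free energy (harmonic, 1 M) above the separated molecules at ωB97M-V/def2-TZVP//B3LYP-D3(BJ)/def2-SVP in the gas phase. Here the blind forecast of 29.0 kcal/mol for the barrier in free energy (harmonic, 1 M) above the separated molecules at ωB97M-V/def2-TZVP//B3LYP-D3(BJ)/def2-SVP in the gas phase lies 3.5 kcal/mol under the calculated value.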